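Before anything is claimed, what do the drawings settle? The acetoxy member is drawn as `CC(=O)O/[CH:8]=[CH:2]/[O:6][CH2:5][C:1]#[CH:3]>>CC(=O)O[C@H:8]([CH:3]=[C:1]=[CH2:5])[CH:2]=[O:6]`, and the ethoxycarbonyl member as `CCOC(=O)/[CH:8]=[CH:2]/[O:6][CH2:5][C:1]#[CH:3]>>CCOC(=O)[C@H:8]([CH:3]=[C:1]=[CH2:5])[CH:2]=[O:6]`. In each, C8-C3 forms and O6-C5 breaks, while C2-O6 and C1-C5 rise to double bonds, C1-C3 drops from a triple to a double bond and C8-C2 drops to a single bond. The reacting atoms form a ring of six atoms at the transition state of each member. The group that differs sits on C8, an atom that gains a bond. It is joined to C8 through oxygen in the acetoxy member and through its carbonyl carbon in the ethoxycarbonyl member. Nothing else differs.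

What could such a group do to the barrier? The forecaster reasoned that negative charge would build on C8 in the transition state. It argued that a group able to take up that charge should lower the barrier. The ester group was thought to be able to do that through its carbonyl. The forecaster judged that the oxygen of the acetoxy group would donate its lone pair toward C8 and would offer no sink for the charge. The forecaster expected the ethoxycarbonyl member to have the lower barrier, and it guessed a size for the gap between the two.

Barriers are counted from the reactant at its lowest located minimum; unless something else is named they are given in electronic energy, in the gas phase, at ωB97M-V/def2-TZVP//B3LYP-D3(BJ)/def2-SVP. The blind forecast that the ethoxycarbonyl member would have the lower barrier does not hold: the barrier in electronic energy above the reactant at its lowest located minimum at ωB97M-V/def2-TZVP//B3LYP-D3(BJ)/def2-SVP in the gas phase for the ethoxycarbonyl member, 34.7 kcal/mol, is higher than that for the acetoxy member, 29.9 kcal/mol. As to the size of the gap, the blind forecast of 3.0 kcal/mol for the gap by which the ethoxycarbonyl member would lie below the other, both barriers taken in electronic energy above the reactant at its lowest located minimum at ωB97M-V/def2-TZVP//B3LYP-D3(BJ)/def2-SVP in the gas phase, came out 7.8 kcal/mol too large. How far apart do the two barriers stand? The barrier in electronic energy above the reactant at its lowest located minimum at ωB97M-V/def2-TZVP//B3LYP-D3(BJ)/def2-SVP in the gas phase of the acetoxy member lies 4.8 kcal/mol below that of the ethoxycarbonyl member.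

What has to be known about the transition states? The group stands on C8. The next bond to ask about is C8-C3, the one that atom makes. C8-C3 at the transition state of the ethoxycarbonyl member, 2.21 Å, is shorter than that bond at the transition state of the acetoxy member, 2.26 Å. For what follows, bond orders are Wiberg bond orders in the IAO basis, at B3LYP-D3(BJ)/def2-SVP. What of O6-C5, and how far have the two bonds come? The two members are about the same in the O6-C5 distance and the mean share of their change in bond order that the two forming and breaking bonds have made, all at the transition state. How evenly do the two bonds change? The synchronicity at the transition state of the ethoxycarbonyl member, 0.81, is larger than that at the transition state of the acetoxy member, 0.75. Where on the path does the saddle point sit? The transition state is early in both members.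

Where does the step end? The reaction energy in electronic energy between the separate, relaxed molecules of the two sides at ωB97M-V/def2-TZVP//B3LYP-D3(BJ)/def2-SVP in the gas phase for the acetoxy member, -25.2 kcal/mol, is lower than that for the ethoxycarbonyl member, -15.7 kcal/mol. One check remains: does the ordering of the barriers depend on the method used for the energies? With the energies taken at the method of the geometries, the barrier in electronic energy above the reactant at its lowest located minimum at B3LYP-D3(BJ)/def2-SVP in the gas phase for the ethoxycarbonyl member, 30.2 kcal/mol, is higher than that for the acetoxy member, 25.1 kcal/mol.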